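Student: how does the four-membered lactam `C[C@H:7]1[CH2:3][NH:2]C1=O` open to `[CH-]=[NH+]C(=O)CC`, and what does that cost?

Start with the bonds. Two bonds break, C3-H3 and C7-C3, and one bond forms, C7-H3. With labels the reactant is `C[C@@H:7]1C(=O)[NH:2][CH2:3]1` and the product is `C[CH2:7]C(=O)[NH+:2]=[CH-:3]`. In the reactant, C3 is the ring methylene carbon. It is joined to N2 on one side and to C7 on the other, and it carries H3. C7 is the ring carbon that bears the methyl group and is bonded to the carbonyl carbon. In the product the ring is gone. C7 now holds the former H3 and is part of an open chain, while C3 remains attached only to N2 and to one hydrogen. The drawing gives C3 a negative formal charge and N2 a positive one, with a double bond between them.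

So H3 has to travel from C3 to its neighbour C7, and the bond between these two carbons has to go in the same step. C3, C7 and H3 form a three-membered ring of reacting atoms at the transition state, and the bond from C3 to N2 lies outside that ring.

That leaves several things open. Does the path run through one stage or through several? Where on it does the transition state lie? How far has each of the three bonds come there? How high is the climb? And where do the atoms stand once the bond changes are over?

Two conventions are needed for the answers. On the bonds, by bond order is meant the Wiberg bond order in the IAO basis, by charge the IAO charge. On the energies, what follows is electronic energy at B3LYP-D3(BJ)/def2-SVP in the gas phase wherever nothing else is named, with each barrier counted from the minimum at the reactant end of the path.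

Take the shape of the path to begin with: the path has a single stage. For each bond one can then ask where its change reaches the midpoint. In the calculation, C7-C3 is half changed at 44% of the stretch of the path in which the bonds change, and for the two bonds to the moving hydrogen, C7-H3 is half changed at 46% of that stretch and C3-H3 is half changed at 46% of that stretch.

Now the top of the path. As for its place, the transition state lies at 53% of that stretch, and judged by how far the bond changes have come, the transition state is late. What to look at there is H3 between its two carbons, and the distance from C7 to C3 across what was the ring. The optimised saddle point answers this: 53% into the stretch of the path in which the bonds change, the electronic energy at B3LYP-D3(BJ)/def2-SVP in the gas phase stands at 85.7 kcal/mol above the minimum at the reactant end of the path; C7-H3 is 1.23 Å long (bond order 0.58), C3-H3 is 1.43 Å long (0.36), C7-C3 is 2.22 Å long (0.36).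

How high is that as a barrier? The ring opening has a barrier in electronic energy above the minimum at the reactant end of the path at B3LYP-D3(BJ)/def2-SVP in the gas phase that comes to 85.7 kcal/mol. A single-point energy on the same geometry yields a barrier in electronic energy above the minimum at the reactant end of the path at ωB97M-V/def2-TZVP//B3LYP-D3(BJ)/def2-SVP in the gas phase that comes to 86.0 kcal/mol.

Beyond the top, the thing to watch is the end of the stretch. Is H3 settled on C7 there, what remains between H3 and C3, what remains between the two carbons, and where does the energy stand? Near the product end, 99% into the stretch of the path in which the bonds change, the electronic energy at B3LYP-D3(BJ)/def2-SVP in the gas phase stands at 74.5 kcal/mol above the minimum at the reactant end of the path; C7-H3 is 1.10 Å long (bond order 0.89), C3-H3 is 1.88 Å long (0.06), C7-C3 is 2.47 Å long (0.06).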